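`CC(C)/[CH:1]=[S+:7]/[O-:5].COC(=O)OC[C:4]#[CH:9]`

The ring of atoms in which the bonds change takes in C1, S7 and O5 of one molecule and C4 and C9 of the other: `CC(C)/[CH:1]=[S+:7]/[O-:5].COC(=O)OC[C:4]#[CH:9]>>COC(=O)OC[C:4]1=[CH:9][C@H:1](C(C)C)[S:7][O:5]1`. At the saddle point these reacting atoms form a ring of five.

As drawn, from left to right, this step is a 1,3-dipolar cycloaddition of a sulfine (a thiocarbonyl oxide) to an alkyne.

What does the sulfine bring? Its carbon C1 carries one hydrogen and an isopropyl group and is joined to S7 by a double bond. S7 bears a formal positive charge and a single bond to O5, which bears a formal negative charge. C1, S7 and O5 make an open chain of three atoms, with C1 and O5 at its ends.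

What does the alkyne bring? C9 is its terminal carbon and carries one hydrogen. C4, joined to C9 by a triple bond, carries a methylene group, and that methylene group is bonded to an oxygen of a methyl carbonate group. The methyl carbonate group takes part in none of the bond changes.

Which atom pairs with which? Two bonds form. C1-C9 joins the carbon end of the chain to the terminal alkyne carbon, and O5-C4 joins the oxygen end to the alkyne carbon that bears the methylene group.

What becomes of the bonds already present? C1-S7 drops to a single bond, and C9-C4 drops to a double bond. S7-O5 is drawn as a single bond on both sides of the arrow.

What is new in the product? It has a five-membered ring, closed by the two new bonds, and no atom in it carries a formal charge. C1 bears S7, C9, its hydrogen and the isopropyl group, and is a stereocentre, drawn as one enantiomer. C4 bears O5 beside its methylene group.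

In this class two molecules meet at the saddle point; level, geometries and harmonic frequencies: B3LYP-D3(BJ)/def2-SVP; ideal gases, 298.15 K, 1 atm each; barriers count from the separated molecules. A Gibbs free energy of activation adds to the electronic barrier the changes in zero-point energy, thermal enthalpy and, times minus the temperature, entropy. The barrier goes from 7.6 kcal/mol in electronic energy to 21.2 kcal/mol in free energy: by +13.6 kcal/mol. Two molecules become one unit at the saddle point, so free motion turns into vibration: the entropy term alone comes to +13.1 kcal/mol. Four in five of 615 counted reactions of the class show a correction from +12.6 kcal/mol to +15.3 kcal/mol, median +13.8 kcal/mol; here it lies inside that range. Adding 13.8 kcal/mol to the electronic barrier of each of these reactions gave the one in free energy to within 1.5 kcal/mol in at least four cases in five: the margin to keep. 7.6 kcal/mol plus 13.8 kcal/mol makes 21.4 kcal/mol; computed: 21.2 kcal/mol; the gap, 0.2 kcal/mol, lies inside the margin. The def2-SVP basis is too small for the bonds of oxidised sulfur. This step's electronic barrier is better taken from ωB97M-V/def2-TZVP, which on the same geometries gives 18.2 kcal/mol.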